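The bond to be made in `COC(OC)/[N:1]=[CH:2]/[C:4](C(F)(F)F)=[N+:9]=[N-:5]>>COC(OC)[n:1]1[cH:2][c:4](C(F)(F)F)[n:9][n:5]1` is N1-N5, and none has to be broken. The step drawn here, read from left to right, is a ring closure of an alpha-diazoimine to a 1,2,3-triazole.

Read along the chain of the reactant. N1 carries the dimethoxymethyl group and is double-bonded to C2. C2 is joined to C4, and C4 carries the trifluoromethyl group and the diazo unit. In that unit N9 bears the positive formal charge, and the terminal atom N5 bears the negative one. Joining N5 to N1 bends the chain back on itself. The product, `COC(OC)[n:1]1[cH:2][c:4](C(F)(F)F)[n:9][n:5]1`, has a five-membered ring. Beside the new bond, the computed order goes up along C2-C4 and down along N1-C2 and N9-N5.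

Three things stay open. How high is the barrier of this step? Does its number depend on the point from which the count begins? And how does that number move with the level of theory and with the surrounding medium?

A barrier needs a convention. Here, unless something else is named, barriers are counted from the reactant at its lowest located minimum and given in electronic energy, in the gas phase, at ωB97M-V/def2-TZVP//B3LYP-D3(BJ)/def2-SVP. On that footing the calculation gives a barrier of 8.6 kcal/mol above the reactant at its lowest located minimum, in electronic energy at ωB97M-V/def2-TZVP//B3LYP-D3(BJ)/def2-SVP in the gas phase.

Where else can the count begin? The path itself offers a starting point, and from it the calculation reports a barrier of 8.6 kcal/mol above the minimum at the reactant end of the path, in electronic energy at ωB97M-V/def2-TZVP//B3LYP-D3(BJ)/def2-SVP in the gas phase.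

Now keep the optimised structures and change the level of theory. In the calculation, the barrier in electronic energy above the reactant at its lowest located minimum in the gas phase, always with the saddle point and the minima on both sides as optimised at B3LYP-D3(BJ)/def2-SVP, comes to 6.5 kcal/mol at B3LYP-D3(BJ)/def2-SVP, 11.0 kcal/mol at M06-2X/def2-TZVP, 9.1 kcal/mol at ωB97X-D/def2-TZVP and 8.6 kcal/mol at ωB97M-V/def2-TZVP.

Two of these values can be set against the level of the geometries. From B3LYP-D3(BJ)/def2-SVP to M06-2X/def2-TZVP//B3LYP-D3(BJ)/def2-SVP the barrier, counted from the reactant at its lowest located minimum, rises by 4.5 kcal/mol; both barriers are in electronic energy in the gas phase. In the same way, from B3LYP-D3(BJ)/def2-SVP to ωB97X-D/def2-TZVP//B3LYP-D3(BJ)/def2-SVP the barrier, counted from the reactant at its lowest located minimum, rises by 2.6 kcal/mol; both barriers are in electronic energy in the gas phase.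

And the medium? Two solvents come into the calculation, each through two continuum models. For the first solvent, the barrier, counted from the reactant at its lowest located minimum, moves by 0.5 kcal/mol on the way from the gas phase into a conductor-like polarizable continuum model of acetonitrile, at B3LYP-D3(BJ)/def2-SVP, in electronic energy: the two values count as about the same, and the barrier, counted from the reactant at its lowest located minimum, moves by 0.1 kcal/mol on the way from the gas phase into the SMD (solvation model based on density) continuum model of acetonitrile, at B3LYP-D3(BJ)/def2-SVP, in electronic energy: the two values count as about the same. For the second solvent, the barrier, counted from the reactant at its lowest located minimum, moves by 0.3 kcal/mol on the way from the gas phase into a conductor-like polarizable continuum model of toluene, at B3LYP-D3(BJ)/def2-SVP, in electronic energy: the two values count as about the same, and the barrier, counted from the reactant at its lowest located minimum, moves by 0.4 kcal/mol on the way from the gas phase into the SMD (solvation model based on density) continuum model of toluene, at B3LYP-D3(BJ)/def2-SVP, in electronic energy: the two values count as about the same.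

Where does the step lead? The calculation reports a reaction energy that comes to -20.5 kcal/mol between the minima at the two ends of the path, in electronic energy at B3LYP-D3(BJ)/def2-SVP in the gas phase. The step shows a reaction energy that comes to -24.4 kcal/mol between the minima at the two ends of the path, in electronic energy at ωB97M-V/def2-TZVP//B3LYP-D3(BJ)/def2-SVP in the gas phase.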